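I start from the bonds in `CC(C)[C@H:4]1[CH2:6][CH:2]=[N:1]1>>CC(C)/[CH:4]=[N:1]/[CH:2]=[CH2:6]`. C6-C4 breaks. That is the one bond lost outright. C6-C2 rises to a double bond. N1-C4 rises to a double bond. C2-N1 drops to a single bond. The reactant is a ring of four atoms and the product is an open chain. C4 carries the isopropyl group, and C6 is the methylene carbon between C4 and C2. The step drawn here, read from left to right, is a four-electron ring opening of a 1-azetine. Four bonds change in this step, and I want to see how they share the work. How long is C6-C4 at the saddle point? Has the breaking bond kept pace with the three others? Do its two carbons change in charge as they part? Then come the height of the barrier and the place where the step ends.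

By bond order is meant the Wiberg bond order in the IAO basis, by charge the IAO charge, at B3LYP-D3(BJ)/def2-SVP. I take the breaking bond now. The calculation has C6-C4 measuring 1.56 Å at the reactant end of the path, then C6-C4 measuring 2.11 Å at the transition state. I turn that length into bond order. C6-C4 has made 44% of its change in bond order. The saddle point carries C6-C4 with a bond order of 0.58. I read the other three bonds in the same structure. It has C6-C2 with a bond order of 1.35, N1-C4 with a bond order of 1.32 and C2-N1 with a bond order of 1.60.

Now the charges, each beside its value in the reactant. The carbon of the methylene group has C6 with a charge of -0.29 e at the reactant end of the path, then C6 with a charge of -0.36 e at the transition state. The carbon with the isopropyl group has C4 with a charge of 0.02 e at the reactant end of the path, then C4 with a charge of 0.06 e at the transition state.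

Where does this structure lie between reactant and product? The saddle point is central. I check the path as well, and the path has a single stage.

I commit to the energy now. Energies are given in electronic energy with zero-point energy at ωB97M-V/def2-TZVP//B3LYP-D3(BJ)/def2-SVP in the gas phase, unless something else is named, and a barrier is counted from the minimum at the reactant end of the path. The climb comes out as a barrier in electronic energy with zero-point energy above the minimum at the reactant end of the path at ωB97M-V/def2-TZVP//B3LYP-D3(BJ)/def2-SVP in the gas phase that comes to 32.6 kcal/mol. Where does the step end? The calculation closes it with a reaction energy in electronic energy with zero-point energy between the minima at the two ends of the path at ωB97M-V/def2-TZVP//B3LYP-D3(BJ)/def2-SVP in the gas phase that comes to -5.1 kcal/mol.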